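To the forecaster, the two structures looked like a dipole and a triple bond that should join in a single event to close an unsaturated five-membered ring. Before that reasoning is followed, the names need fixing: partner A is `C[N-:4][N+:2]#[C:6]C(F)(F)F`, which bears N2, N4 and C6, and partner B is `C[C:8]#[C:3]OC`, which bears C3 and C8. As drawn, C6 carries the trifluoromethyl group and N4 carries a methyl group, with N2 between them. In the other molecule C3 carries the methoxy group and C8 a methyl group. The labelled reaction is `C[N-:4][N+:2]#[C:6]C(F)(F)F.CO[C:3]#[C:8]C>>CO[c:3]1[c:6](C(F)(F)F)[n:2][n:4](C)[c:8]1C`. Two new bonds are needed, C6-C3 and N4-C8, and the reacting atoms make up a ring of five atoms at the transition state.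

The forecaster reasoned that the ring being made is a very stable one, so that the step should release a great deal of energy. From this it inferred that the saddle point would lie on the reactant side of the path, with both new bonds still long. The forecaster thought that the trifluoromethyl group would pull electron density out of the dipole and make C6 its electrophilic end, while the methyl group was expected to leave N4 the nucleophilic end. The forecaster pictured the methoxy group as feeding density into the triple bond, which should enrich C8 and leave C3 comparatively poor. In the forecaster's view each new bond would then pair like with like, electrophilic carbon with electrophilic carbon and nucleophilic nitrogen with nucleophilic carbon. The forecaster concluded that this mismatch should push the barrier above what a well-matched addition of the same dipole would need. On the geometry, the forecaster argued that C6 should have the larger orbital coefficient and should be eager to bond, so that the carbon-carbon contact was expected to be the shorter of the two. The contact between N4 and C8 was expected to stay longer, since the forecaster thought of both atoms as electron-rich.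

The optimised saddle point can now be taken one contact at a time. On the carbon side it has C6-C3 at 2.27 Å at the transition state, against C6-C3 at 1.42 Å at the product end of the path. The blind forecast of 2.20 Å for C6-C3 at the transition state was 0.07 Å too short, which counts as a hit. The contact on the nitrogen side is N4-C8 at 2.61 Å, and the finished ring has N4-C8 at 1.37 Å at the product end of the path. For this second distance, the blind forecast of 2.50 Å for N4-C8 at the transition state was 0.11 Å too short, which counts as a hit.

Lengths alone leave open how much bonding has set in, and for that a definition is required: the bond orders are of Wiberg's kind, in the IAO basis and the charges are IAO charges, at B3LYP-D3(BJ)/def2-SVP. Counted this way, the bond order of N4-C8 at the transition state, 0.14, is smaller than that of C6-C3, 0.22. The other three bonds that take part are N2-N4 with a bond order of 1.54 at the transition state, C6-N2 with a bond order of 2.02 and C3-C8 with a bond order of 2.49. Expressed as progress, C6-C3 has made 17% of its change in bond order, and N4-C8 has made 12% of its change in bond order. In the calculation the two forming bonds have made 14% of their change in bond order on average, and along the path the bonds change in one stage. As to where the saddle point lies on the path, the blind forecast that the transition state would be early holds: the saddle point is early.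

The frontier orbitals of the separate partners come next. Partner A has the HOMO of partner A at -7.0 eV at B3LYP-D3(BJ)/def2-SVP and the LUMO of partner A at -1.4 eV at B3LYP-D3(BJ)/def2-SVP. Partner B has the HOMO of partner B at -6.2 eV at B3LYP-D3(BJ)/def2-SVP and the LUMO of partner B at 1.5 eV at B3LYP-D3(BJ)/def2-SVP. Of the two ways of pairing them, the gap from the HOMO of partner B to the LUMO of partner A at B3LYP-D3(BJ)/def2-SVP, 4.7 eV, is smaller than the gap from the HOMO of partner A to the LUMO of partner B at B3LYP-D3(BJ)/def2-SVP, 8.5 eV.

The remaining question is how high the saddle point stands, and the convention comes before any energy: what follows is electronic energy at ωB97M-V/def2-TZVP on geometries from B3LYP-D3(BJ)/def2-SVP in the gas phase wherever nothing else is named, with each barrier counted from the complex of the two partners. The whole step ends with a reaction energy in electronic energy between the minima at the two ends of the path at ωB97M-V/def2-TZVP//B3LYP-D3(BJ)/def2-SVP in the gas phase that comes to -116.5 kcal/mol. A continuum around the molecules was tried as well: going from the gas phase to the SMD (solvation model based on density) continuum model of toluene at B3LYP-D3(BJ)/def2-SVP, in electronic energy, moves the barrier, counted from the complex of the two partners, by 0.6 kcal/mol, which counts as about the same, and going from the gas phase to the SMD (solvation model based on density) continuum model of acetonitrile at B3LYP-D3(BJ)/def2-SVP, in electronic energy, raises the barrier, counted from the complex of the two partners, by 1.1 kcal/mol. Other functionals on the same geometries give a barrier of 12.3 kcal/mol in electronic energy above the complex of the two partners at B3LYP-D3(BJ)/def2-SVP in the gas phase and a barrier of 15.9 kcal/mol in electronic energy above the complex of the two partners at M06-2X/def2-TZVP//B3LYP-D3(BJ)/def2-SVP in the gas phase. The reference method yields a barrier of 14.3 kcal/mol in electronic energy above the complex of the two partners at ωB97M-V/def2-TZVP//B3LYP-D3(BJ)/def2-SVP in the gas phase. The blind forecast of 14.0 kcal/mol for the barrier in electronic energy above the complex of the two partners at ωB97M-V/def2-TZVP//B3LYP-D3(BJ)/def2-SVP in the gas phase was 0.3 kcal/mol too low, which counts as a hit.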